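Which molecules stand on the two sides of `C[B:6](C)[O:1][C:8](c1ccccc1F)=[CH2:4].[CH2:9]=[O:7]>>C[B:6](C)[O:7][CH2:9][CH2:4][C:8](c1ccccc1F)=[O:1]`, and what changes between their labelled atoms? C4-C9 and B6-O7 have to be made, and O1-B6 has to be broken. The step drawn here, read from left to right, is an aldol addition of a boron enolate to an aldehyde over a ring of six in which boron passes from the enolate's oxygen to the aldehyde's. On the left stand two molecules. The first is the boron enolate, in which O1 bears B6 and is joined to C8, and C8 is doubly bonded to the methylene end C4. The second is formaldehyde, whose carbon C9 is doubly bonded to O7. On the right stands one molecule, an aryl ketone: its chain runs from the carbonyl carbon C8 through C4 and C9 to O7, and O7 carries B6. No small molecule leaves, and every atom of the two reactants stands in the product. The new bond C4-C9 joins the methylene end of the enolate to the carbon of the aldehyde. The new bond B6-O7 places boron on the aldehyde's oxygen. O1-B6 is lost, and O1 becomes the ketone's oxygen. C8-O1 rises to a double bond. C4-C8 drops to a single bond, and O7-C9 drops to a single bond. B6 bears two methyl groups. C8 bears a phenyl ring, and the fluorine of that ring stands on the carbon next to the one attached to C8. Beyond the bonds named, C4 and C9 bear hydrogens and nothing else. The product has no stereocentre.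

Throughout this class two molecules become one; both reaction energies are taken between the separate, relaxed molecules of the two sides, the reactant side's energy being taken off the product side's; everything here is at B3LYP-D3(BJ)/def2-SVP in the gas phase, the geometries and harmonic frequencies too; for the free energies every species is an ideal gas at 1 atm and 298.15 K; the entropy term is minus the temperature times the change of entropy, product side less reactant side, a plus sign for entropy lost. This step's reaction energy is -37.0 kcal/mol in electronic energy and -20.5 kcal/mol in free energy: a correction of +16.5 kcal/mol. By itself the entropy term is +12.9 kcal/mol: of two molecules' translation and rotation only one molecule's is left in the product; what is left of the correction, +3.6 kcal/mol, is zero-point energy and thermal enthalpy. Over all 30,148 computed steps in which two molecules become one, whatever their class, none larger than 28 non-hydrogen atoms, the corrections have +18.1 kcal/mol as their median, and four in five of them lie from +16.0 kcal/mol to +19.8 kcal/mol; where no class is known, the rule by the count of molecules serves: add 18.1 kcal/mol to the electronic reaction energy and keep a margin of 2.1 kcal/mol. The margin is too narrow for some kinds of joining, though, whose correction is only about 15 kcal/mol. For the 70 steps counted in this class alone the correction has a median of +16.3 kcal/mol and spans +15.0 kcal/mol to +16.9 kcal/mol in four cases of five; this step's own correction lies inside that range. The reaction energy in free energy of a further step of this class is estimated as its electronic reaction energy plus 16.3 kcal/mol, the margin being 1.3 kcal/mol, and at least four in five of the counted corrections lie that near the median; a margin here is on the correction alone, not on the reaction energy's own accuracy. Here the rule by the count of molecules yields -18.9 kcal/mol and the calculation -20.5 kcal/mol: a gap of 1.6 kcal/mol, inside that rule's margin of 2.1 kcal/mol. With the class's median instead, -37.0 kcal/mol plus 16.3 kcal/mol makes -20.7 kcal/mol, 0.2 kcal/mol away from the computed -20.5 kcal/mol, inside the class's margin of 1.3 kcal/mol; here the class's rule comes nearer.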